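Methyl, ethyl and methoxymethyl groups sit at the reacting atoms of `CC[C:6](C)=[N+:1]=[N-:8].COC[N:2]=[CH2:5]>>CC[C@:6]1(C)[N:1]=[N:8][N:2](COC)[CH2:5]1`.

The step drawn here, read from left to right, is a 1,3-dipolar cycloaddition of a diazo compound to an imine.

What does the diazo compound bring to the step? It brings a chain of three reacting atoms, C6, N1 and N8. C6 carries a methyl group and an ethyl group and has no hydrogen of its own. A double bond joins C6 to N1, and a second double bond joins N1 to the terminal atom N8. As drawn, N1 has a formal positive charge and N8 a formal negative charge.

What does the imine bring? It brings two reacting atoms, C5 and N2, joined by a double bond. C5 is a methylene end with two hydrogens. N2 carries the methoxymethyl group, whose own methylene links N2 to the ether oxygen.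

Which bonds change? Two bonds form, and each joins one molecule to the other. C6-C5 forms between the substituted carbon of the diazo compound and the methylene end of the imine. N8-N2 forms between the terminal nitrogen of the diazo compound and the nitrogen of the imine. In the same step C6-N1 drops to a single bond, and C5-N2 drops to a single bond. The methyl, ethyl and methoxymethyl groups stay as drawn on both sides. At the saddle point the reacting atoms form a ring of five atoms.

What is new in the product, `CC[C@@:6]1(C)[CH2:5][N:2](COC)[N:8]=[N:1]1`? It holds a five-membered ring, closed by the two new bonds. The formal charges are gone from N1 and N8, which share a double bond in the ring. N2 now bears N8, C5 and the methoxymethyl group, and C5 bears C6, N2 and its two hydrogens. C6 bears the methyl group, the ethyl group, N1 and C5, four different groups, and it is drawn as a stereocentre.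

B3LYP-D3(BJ)/def2-SVP, gas phase, for energies, geometries and harmonic frequencies alike; in this class two molecules meet at the saddle point, and both barriers count from the separated molecules.

The energy that vibrations keep at absolute zero, the zero-point energy, differs between starting point and saddle point: that difference is added.

7.1 kcal/mol in electronic energy, 8.7 kcal/mol with zero-point energy: a correction of +1.6 kcal/mol.

In the 54 reactions counted for this class the median correction is +1.7 kcal/mol, four in five from +1.2 kcal/mol to +2.1 kcal/mol.

For a further reaction of the class: its electronic barrier plus 1.7 kcal/mol, margin 0.5 kcal/mol: enough in at least four of five counted reactions.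

Here: 8.8 kcal/mol by the sum, 8.7 kcal/mol by the calculation: 0.1 kcal/mol apart, inside the margin.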